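The labelled reaction `N#C[C@@H:6]1[C:7](=O)[CH:8]=[C:4]1c1ccoc1>>N#C/[CH:6]=[C:4](\c1ccoc1)[CH:8]=[C:7]=O` starts from a ring of four carbons, C4, C6, C7 and C8, and the groups on that ring can be read straight off the drawing. C7 is a carbonyl carbon, its oxygen doubly bonded and outside the ring. C6, next to it, is the one saturated ring atom: it bears a hydrogen and the cyano group, and it is a stereocentre. C4 bears a furan ring, joined through a furan carbon that is not adjacent to the furan oxygen. C8 bears a hydrogen, and C4 and C8 share the ring's double bond. C6 and C8 are thus the two neighbours of C7, and also the two neighbours of C4.

The product side holds the same atoms in an open chain: C6, C4, C8 and C7 run in that order from the cyano group to the oxygen. Set against the reactant, C7-C6 breaks and no bond forms between atoms that were apart, so the step is an isomerisation that opens the ring. The other three ring bonds all change order: C4-C6 rises to a double bond, C7-C8 rises to a double bond, and C8-C4 drops to a single bond. In curved-arrow terms, the electron pair of C7-C6 moves into C4-C6, and the double-bond pair of C8-C4 moves into C7-C8. No atom carries a formal charge on either side as drawn. C7 ends with two neighbours, the oxygen and C8, each joined to it by a double bond, so the drawn product is a ketene. C6 ends with three neighbours and its stereocentre is gone; the C4-C6 double bond is drawn with the cyano group on the same side as the furan ring. The furan ring and the cyano group stay on C4 and C6 and are drawn alike on both sides.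

Each number in a solvent rests on single points at the gas-phase geometries, in electronic energy at B3LYP-D3(BJ)/def2-SVP, and is set against the gas phase; the barrier is counted from the minimum at the reactant end of the path; up to 0.5 kcal/mol counts as about the same. The calculation gives this ring opening a barrier of 17.2 kcal/mol in the gas phase. In acetonitrile the conductor-like model raises the barrier by 1.1 kcal/mol and SMD raises it by 1.7 kcal/mol. In toluene the conductor-like model raises the barrier by 0.7 kcal/mol and SMD raises it by 1.2 kcal/mol. Acetonitrile and toluene leave the barrier about where the other does, 0.4 kcal/mol apart, both in the conductor-like model. Charges are IAO charges. The labelled atoms are the ring carbons of the reactant as drawn, C4, C6, C7 and C8, and the bonds that change at them are C7-C6, C7-C8, C4-C6 and C8-C4. At the transition state the labelled atoms bear 0.24 e more charge, signs aside, than at the reactant end of the path. Take 100 steps computed alike whose labelled atoms bear over 0.10 e more charge, signs aside, at the transition state: acetonitrile in the conductor-like model lowers the barrier in 64 of them, leaves it about the same in 20 and raises it in 16; this step is among the 16 with the higher barrier; in SMD acetonitrile raises this step's barrier.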